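Groups on and next to the reacting atoms, straight from the drawing: `O=[C:5]1[C@H:4]2[C@@H](c3ccc(C(F)(F)F)cc3)C[C@H:3]([CH:2]=[CH:6]2)[O:9]1>>O=[C:5]=[O:9].FC(F)(F)c1ccc([C@H]2C[CH:3]=[CH:2][CH:6]=[CH:4]2)cc1`. The step drawn here, read from left to right, is a retro-Diels-Alder loss of carbon dioxide from the bicyclic adduct of a 2-pyrone and an alkene. C5 is the lactone carbonyl carbon, bonded to its carbonyl oxygen, to the ring oxygen O9 and to C4. C4 carries one hydrogen and has three carbon neighbours: C5, the alkene carbon C6 and a methine carbon. That methine bears the aryl group, a benzene ring with a trifluoromethyl group para to the attachment point. C3 also carries one hydrogen; its neighbours are O9, the alkene carbon C2 and a methylene, and the methylene is bonded to the methine. C3 and C4 are the bridgeheads of the bicycle. Three two-atom bridges span them: C5 with O9, C6 with C2, and the methine with the methylene. Every ring of the bicycle is six-membered. Two bonds break: C4-C5 and C3-O9. O9-C5 rises to a double bond, and C5 comes away as carbon dioxide with its two oxygens. C4-C6 rises to a double bond, C2-C3 rises to a double bond, and C6-C2 drops to a single bond. The other product is a cyclohexadiene, its four alkene carbons in the row C3, C2, C6, C4, closed into the ring by the methylene at C3 and the aryl-bearing methine at C4. Each barrier stands above the reactant at its lowest located minimum; barriers are told in electronic energy, at B3LYP-D3(BJ)/def2-SVP; the structures are the gas-phase ones throughout, and a solvent model is laid on them in single-point calculations. This step's barrier stands at 31.8 kcal/mol in the gas phase and at 29.3 kcal/mol in a conductor-like polarizable continuum model of acetonitrile, and the shift is -2.5 kcal/mol. In the class as counted, 400 steps, the median of the shifts is -1.8 kcal/mol, and -2.4 kcal/mol to -0.8 kcal/mol is the span of eight in ten; this step is one of the counted; it lies below that span. For a further step that belongs to this class, take 1.8 kcal/mol off the value in the gas phase, and the result estimates that step's barrier in the conductor-like model of acetonitrile; the margin on that is 1.0 kcal/mol, the span's greatest distance from the median; the margin speaks of the shift alone and leaves open whether the continuum model is right; more than half of the median shift is margin here (1.0 kcal/mol of 1.8 kcal/mol): the direction carries to a further step, the size much less so. This step's barrier by the rule is 31.8 kcal/mol less 1.8 kcal/mol, which is 30.0 kcal/mol; the barrier computed in the conductor-like model of acetonitrile is 29.3 kcal/mol, and that leaves 0.7 kcal/mol, inside the margin; the barrier in the gas phase, left as it is, lies 2.5 kcal/mol from the value computed in the conductor-like model of acetonitrile; a step past the span's end nearer the median may still be inside the margin, which goes by the longer side.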